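What can be read off the drawings before any number is asked for? In `C/[CH:8]=[C:5](/N)N[C:7](O)=[O:1]` a carbamic acid nitrogen links the carbonyl carbon C7 to the alkene carbon C5. C5 also carries an amino group, and C8 carries a methyl group and a hydrogen. The step is `C/[CH:8]=[C:5](/N)N[C:7](O)=[O:1]>>C[C@@H:8]1[O:1][C@:7]2(O)N[C@@:5]21N`. C7-C5 forms and C8-O1 forms, and the four reacting atoms make a ring of four atoms at the transition state. In the second member, `C/[CH:8]=[C:5](/C)N[C:7](O)=[O:1]`, a methyl group stands on C5 where the amino group was, and all other atoms are as drawn for the amino compound. The varied group sits directly on an atom that gains a bond.

What would one make of that without a calculation? The forecaster reasoned that the alkene would push electron density toward C7, and that positive character would build up around C5. It reasoned that a methyl group could steady such a charge only weakly. An amino group beside the nitrogen already on C5 was expected to accommodate it better, and its lone pair was mistakenly taken to make C5 a stronger donor toward C7, though such a lone pair makes the far alkene carbon, C8, the nucleophilic one. The forecaster judged the loss of conjugation in the amino reactant to be the lesser effect. The forecaster expected the amino member to have the lower barrier by a moderate margin.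

To test this one has to know how the energies are counted: energies are given in electronic energy at ωB97M-V/def2-TZVP//B3LYP-D3(BJ)/def2-SVP in the gas phase, unless something else is named, and a barrier is counted from the minimum at the reactant end of the path. On the order of the two barriers, the blind forecast that the amino member would have the lower barrier does not hold: the barrier in electronic energy above the minimum at the reactant end of the path at ωB97M-V/def2-TZVP//B3LYP-D3(BJ)/def2-SVP in the gas phase for the methyl member, 90.9 kcal/mol, is lower than that for the amino member, 95.9 kcal/mol. The calculation gives the difference directly: the barrier in electronic energy above the minimum at the reactant end of the path at ωB97M-V/def2-TZVP//B3LYP-D3(BJ)/def2-SVP in the gas phase of the amino member lies 5.0 kcal/mol above that of the methyl member. On the size of the gap, the blind forecast of 4.0 kcal/mol for the gap by which the amino member would lie below the other, both barriers taken in electronic energy above the minimum at the reactant end of the path at ωB97M-V/def2-TZVP//B3LYP-D3(BJ)/def2-SVP in the gas phase, came out 9.0 kcal/mol too large.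

What does each transition state look like? A convention is needed here too: by bond order is meant the Wiberg bond order in the IAO basis, by charge the IAO charge, at B3LYP-D3(BJ)/def2-SVP. For the forming bonds and the carbonyl atoms, the two members are about the same in the C7-C5 distance, the C8-O1 distance, the charge on O1 and the charge on C7, all at the transition state. As for the place along the path, the transition state is central in both members. The varied group stands on C5. For that atom the calculation finds that the charge on C5 at the transition state of the methyl member, -0.03 e, is more negative than that at the transition state of the amino member, 0.04 e. Its neighbour in the alkene carries 0.09 e on C8 at the transition state of the amino member and 0.11 e on C8 at the transition state of the methyl member.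

Where does the step end? According to the calculation, the reaction energy in electronic energy between the minima at the two ends of the path at ωB97M-V/def2-TZVP//B3LYP-D3(BJ)/def2-SVP in the gas phase for the methyl member, 58.4 kcal/mol, is lower than that for the amino member, 62.5 kcal/mol. What do the barriers look like when the energy is taken from the geometry's own method? There the calculation gives a 99.1 kcal/mol barrier in electronic energy above the minimum at the reactant end of the path at B3LYP-D3(BJ)/def2-SVP in the gas phase for the amino member. The other compound shows a 93.6 kcal/mol barrier in electronic energy above the minimum at the reactant end of the path at B3LYP-D3(BJ)/def2-SVP in the gas phase for the methyl member.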